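The forecaster reasoned from `CC[CH:9]=[N+:8]=[N-:2].COC(OC)[C:5]#[C:1]C>>CC[C@@H:9]1[N:8]=[N:2][C:5](C(OC)OC)=[C:1]1C` that the diazo carbon C9 would be the nucleophilic end of the dipole. As drawn, from left to right, this step is a 1,3-dipolar cycloaddition of a diazo compound to an alkyne. The ethyl group stands on C9, the methyl group on C1 and the dimethoxymethyl group on C5. Two bonds form, C9-C1 and N2-C5. C9-N8 drops to a single bond, and C1-C5 drops from a triple to a double bond. The product is a five-membered ring of three carbon atoms and two nitrogen atoms. Partner A is `CC[CH:9]=[N+:8]=[N-:2]`, which bears N2, N8 and C9, and partner B is `C[C:1]#[C:5]C(OC)OC`, which bears C1 and C5.

The forecaster reasoned that the nitrogen end of a diazo compound should be the less reactive terminus. It expected C9-C1 to be the shorter of the two forming bonds at the transition state. The forecaster argued that both forming bonds should be long. The forecaster expected a strongly exothermic step since a five-membered ring would arise from a triple bond and a dipole. It concluded that the transition state should sit early. The forecaster judged that an internal alkyne should react more slowly than a terminal one. It assumed that the acetal group would activate the triple bond less than a carbonyl group would. The alkyl group on the dipole should raise its reactivity. Losing the linearity of the alkyne should cost distortion energy. The forecaster inferred from these points a figure for the barrier above the complex of the two partners.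

In the calculation the path runs in one stage, and its saddle point has a single imaginary frequency of 415i cm-1. The finished ring has C9-C1 measuring 1.50 Å at the product end of the path and N2-C5 measuring 1.43 Å. The saddle point between the two ends of the path has C9-C1 measuring 2.27 Å at the transition state. The forecast of 2.25 Å for C9-C1 came out 0.02 Å too short, which counts as a hit. The other new bond comes in with N2-C5 measuring 2.31 Å. The forecast of 2.45 Å for N2-C5 came out 0.14 Å too long, which counts as a hit. Of the stretching of the two forming bonds in the imaginary mode, C9-C1 makes up 62%.

How far have the bonds come in electronic terms? The charges are IAO charges and the bond orders are of Wiberg's kind, in the IAO basis, at B3LYP-D3(BJ)/def2-SVP. The bond order of C9-C1 at the transition state, 0.29, and that of N2-C5, 0.24, are about the same. The multiple bonds of the two partners stand at a bond order of 2.50 for C1-C5 at the transition state, a bond order of 2.29 for N8-N2 and a bond order of 1.30 for C9-N8. Counting progress along the path, C9-C1 has made 29% of its change in bond order, and N2-C5 has made 22% of its change in bond order. The two forming bonds have made 26% of their change in bond order on average, and the structure has a synchronicity of 0.87 at the transition state. The blind forecast that the transition state would be early holds: the transition state is early.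

Which way does charge move between the partners? Partner A brings the HOMO of partner A at -5.7 eV at B3LYP-D3(BJ)/def2-SVP and the LUMO of partner A at -1.2 eV at B3LYP-D3(BJ)/def2-SVP. Partner B brings the HOMO of partner B at -7.1 eV at B3LYP-D3(BJ)/def2-SVP and the LUMO of partner B at 0.9 eV at B3LYP-D3(BJ)/def2-SVP. The gap from the HOMO of partner A to the LUMO of partner B at B3LYP-D3(BJ)/def2-SVP, 6.6 eV, is larger than the gap from the HOMO of partner B to the LUMO of partner A at B3LYP-D3(BJ)/def2-SVP, 5.9 eV. Partner A has given up 0.11 e of charge at the transition state, and partner B has taken up 0.11 e of charge at the transition state. Within partner A, the diazo carbon passes from a charge of -0.25 e on C9 at the reactant end of the path to a charge of -0.13 e on C9 at the transition state. The terminal nitrogen passes from a charge of -0.18 e on N2 at the reactant end of the path to a charge of -0.10 e on N2 at the transition state. Within partner B, the alkyne carbon bearing the methyl group passes from a charge of -0.02 e on C1 at the reactant end of the path to a charge of -0.06 e on C1 at the transition state.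

Energies come next. Unless something else is named, barriers are counted from the complex of the two partners and given in electronic energy, in the gas phase, at ωB97M-V/def2-TZVP//B3LYP-D3(BJ)/def2-SVP. The step as a whole comes to a -52.1 kcal/mol reaction energy between the minima at the two ends of the path, in electronic energy at ωB97M-V/def2-TZVP//B3LYP-D3(BJ)/def2-SVP in the gas phase. Reaching the geometry of the saddle point has a price on each side, and the electronic distortion energy of partner A at B3LYP-D3(BJ)/def2-SVP in the gas phase, 16.0 kcal/mol, is larger than that of partner B, 10.5 kcal/mol. The meeting of the two partners in those shapes brings an electronic interaction energy of -14.7 kcal/mol between the two distorted partners at the transition state at B3LYP-D3(BJ)/def2-SVP in the gas phase. The barrier, counted from the separated molecules, moves by 0.9 kcal/mol on the way from the gas phase into the SMD (solvation model based on density) continuum model of toluene, at B3LYP-D3(BJ)/def2-SVP, in electronic energy: the two values count as about the same. The barrier, counted from the separated molecules, moves by 0.8 kcal/mol on the way from the gas phase into the SMD (solvation model based on density) continuum model of acetonitrile, at B3LYP-D3(BJ)/def2-SVP, in electronic energy: the two values count as about the same. The height of the climb across the levels of theory remains. The barrier in electronic energy above the complex of the two partners in the gas phase, always with the saddle point and the minima on both sides as optimised at B3LYP-D3(BJ)/def2-SVP, comes to 20.0 kcal/mol at B3LYP-D3(BJ)/def2-SVP, 18.2 kcal/mol at B3LYP-D3(BJ)/6-31G(d), 20.7 kcal/mol at M06-2X/6-31G(d), 22.3 kcal/mol at M06-2X/def2-TZVP and 20.8 kcal/mol at ωB97M-V/def2-TZVP. The blind forecast of 16.0 kcal/mol for the barrier in electronic energy above the complex of the two partners at ωB97M-V/def2-TZVP//B3LYP-D3(BJ)/def2-SVP in the gas phase came out 4.8 kcal/mol too low.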